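`COC(=O)[C:5]#[N+:1][N-:3]C.C[C:7]#[CH:2]`

The forecaster pictured the chain C5, N1 and N3 as a linear dipole that should add across the triple bond of the alkyne and close a five-membered ring. As drawn, from left to right, this step is a 1,3-dipolar cycloaddition of a nitrile imine to an alkyne. Partner A is `C[N-:3][N+:1]#[C:5]C(=O)OC`, which bears N1, N3 and C5, and partner B is `[CH:2]#[C:7]C`, which bears C2 and C7.

As drawn, C5 of partner A carries the ester group and is triply bonded to N1, N1 is joined to N3, and N3 carries a methyl group. In partner B, C7 carries a methyl group and is triply bonded to C2, the terminal carbon that bears the hydrogen. Two bonds form, C5-C2 and N3-C7, and they close a ring of five atoms: C5, N1, N3, C7 and C2. The drawn product keeps the ester group on C5 and the methyl groups on N3 and C7.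

The forecaster reasoned that the ester group should withdraw electron density and make C5 the electrophilic end of the dipole. It reasoned that the methyl group on N3 should push density toward the nitrogen end. It thought that the methyl group on C7 should make the terminal carbon C2 the more nucleophilic site of the alkyne, since bonding there would leave the developing positive character on the methyl-bearing carbon. The forecaster expected C5-C2 to be noticeably shorter than N3-C7 at the transition state, and it wrote down a length for each. The forecaster argued that the dipole should be reactive and that the ester should lower its empty orbital, and it named a figure for the barrier above the encounter complex. The forecaster reasoned that trading two pi bonds for two sigma bonds should release a great deal of energy, and it concluded that the transition state should be early.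

The path has a single stage. How long are the two forming bonds at its saddle point? The optimised structure has C5-C2 measuring 2.26 Å at the transition state; the forecast of 2.20 Å for C5-C2 was 0.06 Å too short, which counts as a hit. For the other new bond the saddle point shows N3-C7 measuring 2.61 Å; the forecast of 2.45 Å for N3-C7 was 0.16 Å too short. The ring of the product has C5-C2 measuring 1.42 Å at the product end of the path and N3-C7 measuring 1.37 Å.

How far have the bonds come at the saddle point? Charges are IAO charges and bond orders are Wiberg bond orders in the IAO basis, at B3LYP-D3(BJ)/def2-SVP. The two forming bonds carry a bond order of 0.23 for C5-C2 at the transition state and a bond order of 0.13 for N3-C7. Among the bonds present in the partners, the computed structure has a bond order of 1.54 for N1-N3, a bond order of 1.96 for C5-N1 and a bond order of 2.65 for C2-C7. C5-C2 has covered 18% of the way to its product bond order, and N3-C7 has covered 10% of the way to its product bond order. On average the two forming bonds stand at 14% of their change in bond order. Along the path N3-C7 lags behind C5-C2. The blind forecast that the transition state would be early holds: this is an early transition state.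

The next question concerns the electrons passing between the partners. Among the frontier orbitals, the gap from the HOMO of partner B to the LUMO of partner A at B3LYP-D3(BJ)/def2-SVP, 6.1 eV, is smaller than the gap from the HOMO of partner A to the LUMO of partner B at B3LYP-D3(BJ)/def2-SVP, 7.8 eV. At the saddle point, partner A has taken up 0.03 e of charge at the transition state, and partner B has given up 0.03 e of charge at the transition state. On the atoms of partner A, C5 has a charge of -0.08 e on C5 at the reactant end of the path and then a charge of -0.03 e on C5 at the transition state.

The energies come next. The level is ωB97M-V/def2-TZVP//B3LYP-D3(BJ)/def2-SVP in the gas phase and the energies are given in electronic energy, unless something else is named; a barrier is counted from the complex of the two partners. Bringing the partners into the geometry of the saddle point has its price: the electronic distortion energy of partner B at B3LYP-D3(BJ)/def2-SVP in the gas phase, 3.5 kcal/mol, is smaller than that of partner A, 11.1 kcal/mol. Next comes an electronic interaction energy of -10.8 kcal/mol between the two distorted partners at the transition state at B3LYP-D3(BJ)/def2-SVP in the gas phase. The step as a whole carries a -111.8 kcal/mol reaction energy in electronic energy between the minima at the two ends of the path at ωB97M-V/def2-TZVP//B3LYP-D3(BJ)/def2-SVP in the gas phase.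

How high is the saddle point? The barrier in electronic energy above the complex of the two partners in the gas phase, always with the saddle point and the minima on both sides as optimised at B3LYP-D3(BJ)/def2-SVP, comes to 8.8 kcal/mol at B3LYP-D3(BJ)/def2-SVP, 12.8 kcal/mol at M06-2X/def2-TZVP, 8.3 kcal/mol at PBE0-D3(BJ)/def2-SVP, 9.4 kcal/mol at PBE0-D3(BJ)/def2-TZVP and 11.9 kcal/mol at ωB97M-V/def2-TZVP. The blind forecast of 13.0 kcal/mol for the barrier in electronic energy above the complex of the two partners at ωB97M-V/def2-TZVP//B3LYP-D3(BJ)/def2-SVP in the gas phase was 1.1 kcal/mol too high, which counts as a hit.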